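Which bonds have to be made and broken in `[CH2:3]=[S+:1][O-:8].c1coc([C:5]2=[CH:2]CCC2)n1>>c1coc([C@:5]23CCC[C@H:2]2[O:8][S:1][CH2:3]3)n1`?

Two bonds have to be made, C3-C5 and O8-C2. Nothing in the drawing is severed outright: C3-S1 drops to a single bond, and C5-C2 drops to a single bond.

As drawn, from left to right, this step is a 1,3-dipolar cycloaddition of a sulfine (a thiocarbonyl oxide) to an alkene.

The sulfine is a three-atom chain. C3 is a methylene end, double-bonded to S1; S1 carries the formal positive charge, and O8, bonded to S1, carries the formal negative charge. The alkene is a cyclopentene, a five-membered carbon ring whose double bond joins C5 and C2. C2 bears one hydrogen. C5 bears an oxazole ring, attached through the ring carbon that stands between its oxygen and its nitrogen.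

The product is one neutral molecule, and two of its rings share C5-C2: the carbon ring of the alkene and a new five-membered ring holding one oxygen and one sulfur, with O8 and S1 as neighbours. There S1 is a neutral sulfur with two single bonds, and C3 is a methylene group between S1 and C5. C5 now has four carbon neighbours, and C2 has O8, its hydrogen and two carbons. Both are drawn as stereocentres.

Electronic energies in the gas phase are used throughout; a reaction energy is the difference between the separate, relaxed molecules of the two sides; one set of geometries, optimised at B3LYP-D3(BJ)/def2-SVP, serves both levels. At B3LYP/def2-SVP this step's reaction energy is -33.6 kcal/mol; at B3LYP-D3(BJ)/def2-SVP it is -42.7 kcal/mol; that is a shift of -9.1 kcal/mol. Over 512 counted steps of this class, the shift has a median of -9.6 kcal/mol, eight of ten from -11.6 kcal/mol to -7.4 kcal/mol; this step is not among those counted; it lies inside that span. For a further step in this class, the estimate of the reaction energy at B3LYP-D3(BJ)/def2-SVP is the value at B3LYP/def2-SVP less 9.6 kcal/mol; 2.2 kcal/mol is the margin, as far as that span reaches from the median; that margin is on the change of level alone. For this step the rule yields -33.6 kcal/mol less 9.6 kcal/mol, that is -43.2 kcal/mol, against -42.7 kcal/mol at B3LYP-D3(BJ)/def2-SVP, a gap of 0.5 kcal/mol, inside the margin. Oxidised sulfur needs a larger basis than def2-SVP. For steps of this kind the more reliable ωB97M-V/def2-TZVP puts the reaction energy about 8 kcal/mol higher than B3LYP-D3(BJ)/def2-SVP does, which would make it about -35 kcal/mol for this step.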